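Student: What happens when the two molecules in `CC[C:8](C(=O)OC)=[N+:1]=[N-:2].CS[C:9]#[CH:7]>>CC[C@:8]1(C(=O)OC)[N:1]=[N:2][C:9](SC)=[CH:7]1` meet, and how high is the barrier on the way?

Tutor: Let us take it slowly, starting with the bonds that have to be made and broken. Two bonds form. C8-C7 joins the diazo carbon to the alkyne carbon that carries the hydrogen, and N2-C9 joins the outer nitrogen of the diazo group to the alkyne carbon that carries the sulfur. No bond breaks outright in the drawing, yet the drawing does change between the reacting atoms. C8-N1 drops to a single bond. C7-C9 is drawn triple on the left and double on the right.

Now read the groups off the two sides. On the left, C8 holds an ethyl group and a methyl ester group, and it is doubly bonded to N1, which is bonded to N2. C9 holds a methylthio group, and C7 holds its hydrogen. Those groups stay where they are on the right. Walk round the new skeleton from C8 to N1, N2, C9, C7 and back to C8. The product has a ring of five atoms. Its two double bonds lie between N1 and N2 and between C9 and C7, and C8 ends up with four single bonds.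

As drawn, from left to right, this step is a 1,3-dipolar cycloaddition of a diazo compound to an alkyne.

Two conventions come before we walk the path. What follows is electronic energy at B3LYP-D3(BJ)/def2-SVP in the gas phase, with each barrier counted from the complex of the two partners, wherever nothing else is named. The bond orders are of Wiberg's kind, in the IAO basis.

Keep your eye on the pairs C8 and C7, N2 and C9, the atoms of the two new bonds: once 25% of the stretch of the path in which the bonds change lies behind, the electronic energy at B3LYP-D3(BJ)/def2-SVP in the gas phase has come to 17.2 kcal/mol above the complex of the two partners; C8-C7 measures 2.26 Å (bond order 0.22), N2-C9 measures 2.43 Å (0.16).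

Where does the transition state lie? The transition state comes at 32% of the stretch of the path in which the bonds change.

How high is it? The calculation finds an 18.0 kcal/mol barrier in electronic energy above the complex of the two partners at B3LYP-D3(BJ)/def2-SVP in the gas phase. Beside it stands a 19.4 kcal/mol barrier in electronic energy above the complex of the two partners at ωB97M-V/def2-TZVP//B3LYP-D3(BJ)/def2-SVP in the gas phase.

Is the transition state early or late? Early or late is judged here by the bond orders: on average the two forming bonds have come 28% of their way at the transition state (early under 40%, late over 60%), which makes it early; the place on the way, in per cent of the stretch, is a second measure. The path has a single stage.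

Now look once more at the same pairs, C8 and C7, N2 and C9: once 51% of the stretch of the path in which the bonds change lies behind, the electronic energy at B3LYP-D3(BJ)/def2-SVP in the gas phase has come to 11.6 kcal/mol above the complex of the two partners; C8-C7 measures 1.92 Å (bond order 0.63), N2-C9 measures 2.17 Å (0.48).

The path goes on beyond the point at 51% of that stretch: the energy there is still 50.8 kcal/mol above the minimum at the product end of the path. For the step as drawn the calculation reports a reaction energy that comes to -39.2 kcal/mol in electronic energy between the minima at the two ends of the path at B3LYP-D3(BJ)/def2-SVP in the gas phase.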